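`CO[C:2]1=[N:4][C@H:9](C2CCCC2)[CH2:5]1`

The bonds on our board are C5-C9, C5-C2, N4-C9 and C2-N4, and we write them into the step as drawn: `CO[C:2]1=[N:4][C@H:9](C2CCCC2)[CH2:5]1>>CO[C:2](/[N:4]=[CH:9]/C1CCCC1)=[CH2:5]`. C5-C9 breaks. C5-C2 rises to a double bond, N4-C9 rises to a double bond, and C2-N4 drops to a single bond. On the left we have a ring of four atoms, C2, N4, C9 and C5, with the methoxy group on C2 and the cyclopentyl group on C9. On the right the ring is gone, and an open chain runs from the methylene end C5 through C2 and N4 to C9. C2 keeps its methoxy group and C9 keeps its cyclopentyl group, so the bookkeeping lies in those four bonds.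

The step drawn here, read from left to right, is a four-electron ring opening of a 1-azetine.

We have the saddle point and the minima on both sides optimised at B3LYP-D3(BJ)/def2-SVP, and every other level on our board is a single point on those geometries. What do we want to ask? How high is the barrier at the level of the geometry? What does each of the other levels do to that number, and in which direction? And where does the reaction energy stand, level by level, and with which sign?

Barriers are counted from the reactant at its lowest located minimum; unless something else is named they are given in electronic energy, in the gas phase, at B3LYP-D3(BJ)/def2-SVP.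

Let us start with the shifts and leave the barriers for a moment, taking one name after another. In electronic energy in the gas phase, the change from B3LYP-D3(BJ)/def2-SVP to M06-2X/6-311+G(d,p)//B3LYP-D3(BJ)/def2-SVP raises the barrier, counted from the reactant at its lowest located minimum, by 4.1 kcal/mol. We move to the next name on our list. In electronic energy in the gas phase, the change from B3LYP-D3(BJ)/def2-SVP to ωB97M-V/def2-TZVP//B3LYP-D3(BJ)/def2-SVP raises the barrier, counted from the reactant at its lowest located minimum, by 3.9 kcal/mol. Then come two levels that carry the same functional on two basis sets, and we write them one under the other. In electronic energy in the gas phase, the change from B3LYP-D3(BJ)/def2-SVP to ωB97X-D/def2-SVP//B3LYP-D3(BJ)/def2-SVP raises the barrier, counted from the reactant at its lowest located minimum, by 5.7 kcal/mol. In electronic energy in the gas phase, the change from B3LYP-D3(BJ)/def2-SVP to ωB97X-D/def2-TZVP//B3LYP-D3(BJ)/def2-SVP raises the barrier, counted from the reactant at its lowest located minimum, by 4.7 kcal/mol.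

With the shifts on the board, we fill in the barriers themselves, in the same order of levels. Keeping the structures of the saddle point and of the minima on both sides as B3LYP-D3(BJ)/def2-SVP gave them, the barrier in electronic energy above the reactant at its lowest located minimum in the gas phase is 33.4 kcal/mol at B3LYP-D3(BJ)/def2-SVP, 37.6 kcal/mol at M06-2X/6-311+G(d,p), 37.4 kcal/mol at ωB97M-V/def2-TZVP, 39.1 kcal/mol at ωB97X-D/def2-SVP and 38.2 kcal/mol at ωB97X-D/def2-TZVP.

Now the reaction energy, the gap between the two sides of the board, `COC1=N[C@H](C2CCCC2)C1` on the left and `C=C(/N=C/C1CCCC1)OC` on the right. We take the levels in the same order and keep the sign in each line. We open that column with a reaction energy of -1.4 kcal/mol in electronic energy between the separate, relaxed molecules of the two sides at B3LYP-D3(BJ)/def2-SVP in the gas phase. Under it we write a reaction energy of 3.2 kcal/mol in electronic energy between the separate, relaxed molecules of the two sides at M06-2X/6-311+G(d,p)//B3LYP-D3(BJ)/def2-SVP in the gas phase. The next entry is a reaction energy of 4.4 kcal/mol in electronic energy between the separate, relaxed molecules of the two sides at ωB97M-V/def2-TZVP//B3LYP-D3(BJ)/def2-SVP in the gas phase. The column closes with a reaction energy of 5.3 kcal/mol in electronic energy between the separate, relaxed molecules of the two sides at ωB97X-D/def2-SVP//B3LYP-D3(BJ)/def2-SVP in the gas phase and a reaction energy of 5.0 kcal/mol in electronic energy between the separate, relaxed molecules of the two sides at ωB97X-D/def2-TZVP//B3LYP-D3(BJ)/def2-SVP in the gas phase.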